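Which bonds change in `CC(C)c1ccccc1-[c:8]1[n:9][n:4][n:1](C)[n:5]1>>CC(C)c1ccccc1[C:8]#[N+:5][N-:1]C.[N:9]#[N:4]`, and how high is the barrier?

The step drawn here, read from left to right, is a loss of dinitrogen from a 2,5-disubstituted tetrazole to a nitrile imine. C8-N9 and N1-N4 have to break; those are the two bonds lost, and no pair of atoms that is unbonded in the reactant ends up bonded in the products. The other two changes lie along bonds already present: C8-N5 and N4-N9 are ring bonds in the reactant and triple bonds in the products.

Take the reactant slowly, `CC(C)c1ccccc1-[c:8]1[n:9][n:4][n:1](C)[n:5]1`. It holds a five-membered ring of one carbon and four nitrogens. Going round from the carbon, the atoms run C8, N9, N4, N1, N5 and back to C8. Two substituents sit on that ring. N1 carries a methyl group, and it is the one ring nitrogen with a substituent. C8 carries a benzene ring, joined through one ring carbon, and the carbon next to that one bears an isopropyl group. N9, N4 and N5 carry nothing beyond their ring neighbours.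

Both bonds that break end at the neighbouring pair N9 and N4, one at each atom. That pair leaves the ring as a unit and is the dinitrogen, `N#N`, two atoms joined by a triple bond. The remaining atoms form the open chain `C[N-:1][N+:5]#[C:8]c1ccccc1C(C)C`. The five-membered ring is gone, C8 keeps its aryl substituent and now has a triple bond to N5, and N5 bears a formal positive charge. N5 keeps N1 as its neighbour, and N1 bears the methyl group and a formal negative charge. The isopropyl group and the methyl group are untouched as drawn.

On geometries from B3LYP-D3(BJ)/def2-SVP throughout: electronic energies in the gas phase, with barriers from the minimum at the reactant end of the path. This step's barrier is 48.2 kcal/mol at M06-2X/def2-TZVP and 49.3 kcal/mol at ωB97M-V/def2-TZVP: it moves by +1.1 kcal/mol. Its class, 55 steps computed alike, has a median of +1.3 kcal/mol for that change, with eight of ten from +1.0 kcal/mol to +1.5 kcal/mol: this step lies inside that span. Add the class's median to a barrier at M06-2X/def2-TZVP: in eight of ten or more of these steps the sum lay within 0.3 kcal/mol of the barrier at ωB97M-V/def2-TZVP; on a next step of the class allow for as much. On this step itself 48.2 kcal/mol with the median added gives 49.5 kcal/mol, 0.2 kcal/mol from the 49.3 kcal/mol at ωB97M-V/def2-TZVP: within that allowance; with nothing added the two barriers lie 1.1 kcal/mol apart; this step is one of the 55 steps counted.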